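Two bonds have to be made in `c1coc(/[CH:7]=[CH:3]/[CH:4]=[CH2:5])c1.FC[CH:6]=[O:1]>>FC[C@@H:6]1[CH2:5][CH:4]=[CH:3][C@H:7](c2ccco2)[O:1]1`: C5-C6 and C7-O1. What has to be broken? Neither molecule loses an atom. C6-O1 drops to a single bond, C5-C4 drops to a single bond, C3-C7 drops to a single bond, and C4-C3 rises to a double bond. The fluoromethyl group stays on C6, the five-membered oxygen ring stays on C7, and the product holds a new six-membered ring made of O1, C6, C5, C4, C3 and C7.

The step drawn here, read from left to right, is a hetero-Diels-Alder reaction of a diene with a heterodienophile.

What has to be known before anyone trusts a barrier for this step? The origin of the structures comes first. The saddle point and the minima on both sides were optimised at B3LYP-D3(BJ)/def2-SVP, and each other level here is a single point on those geometries. At the saddle point the reacting atoms form a ring of six atoms, and the shape is endo. That leaves three open questions. How high is the barrier at the level of the optimisation? What do the other two levels give for it? How far does each of those values stand from the first one?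

Before any value, the terms must be plain: here the level is B3LYP-D3(BJ)/def2-SVP in the gas phase, energies are told in electronic energy and a barrier is measured from the separated molecules, save where something else is named. For the climb to the saddle point, the optimised structures carry a 14.5 kcal/mol barrier at B3LYP-D3(BJ)/def2-SVP in the gas phase, in electronic energy, above the separated molecules. One single point on those structures yields a 15.3 kcal/mol barrier at PBE0-D3(BJ)/def2-TZVP//B3LYP-D3(BJ)/def2-SVP in the gas phase, in electronic energy, above the separated molecules. The other brings a 20.2 kcal/mol barrier at ωB97M-V/def2-TZVP//B3LYP-D3(BJ)/def2-SVP in the gas phase, in electronic energy, above the separated molecules.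

A sceptic also asks about the far end of the path: what energy separates the product from the two starting molecules? The optimised minima give a reaction energy of -21.5 kcal/mol at B3LYP-D3(BJ)/def2-SVP in the gas phase, in electronic energy, between the separate, relaxed molecules of the two sides. The first single point supplies a reaction energy of -24.3 kcal/mol at PBE0-D3(BJ)/def2-TZVP//B3LYP-D3(BJ)/def2-SVP in the gas phase, in electronic energy, between the separate, relaxed molecules of the two sides. The second supplies a reaction energy of -24.9 kcal/mol at ωB97M-V/def2-TZVP//B3LYP-D3(BJ)/def2-SVP in the gas phase, in electronic energy, between the separate, relaxed molecules of the two sides.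

Now the last question, taken one level at a time, and the barrier alone. From B3LYP-D3(BJ)/def2-SVP to PBE0-D3(BJ)/def2-TZVP//B3LYP-D3(BJ)/def2-SVP the barrier, counted from the separated molecules, moves by 0.8 kcal/mol: the two values count as about the same; both barriers are in electronic energy in the gas phase. And for the remaining level, from B3LYP-D3(BJ)/def2-SVP to ωB97M-V/def2-TZVP//B3LYP-D3(BJ)/def2-SVP the barrier, counted from the separated molecules, rises by 5.7 kcal/mol; both barriers are in electronic energy in the gas phase.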